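Which bonds does butylamine make and break on meeting a carbonyl oxide in this step, and where does the step stand in its class? In the carbonyl oxide `C1C[C:2](=[O+:5][O-:1])C1`, C2 bears two ring methylene groups and a double bond to O5, and O5 carries O1. That ring has four members, all of them carbon. O5 has a formal positive charge and O1 a formal negative charge. In butylamine `CCCC[NH2:8]`, N8 bears the butyl chain and two hydrogens, one of which is H8. On the product side stands one molecule, `CCCC[NH:8][C:2]1([O:5][OH:1])CCC1`. The step drawn here, read from left to right, is an addition of an N-H bond across a carbonyl oxide.

Two bonds are new on the product side: C2-N8 forms between the ring carbon and the amine nitrogen, and O1-H8 forms at the terminal oxygen. N8-H8 breaks, and H8 passes from N8 to O1. C2-O5 drops to a single bond. In the product, C2 bears four atoms other than hydrogen: N8, O5 and the two ring methylene carbons. N8 bears the butyl chain, C2 and one hydrogen. O1 now ends a hydroperoxy group attached to C2 through O5. The formal charges on O5 and O1 are gone, and the product carries none.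

Reaction energies are differences between the separate, relaxed molecules of the two sides; the comparison is of electronic energies in the gas phase; the two levels differ in how the energy is computed, not in the structures: the geometries are those of B3LYP-D3(BJ)/def2-SVP. This step's reaction energy is -44.3 kcal/mol at B3LYP/def2-SVP and -50.9 kcal/mol at B3LYP-D3(BJ)/def2-SVP, a shift of -6.6 kcal/mol. Among the 41 steps counted for this class, the same change of level shifts the reaction energy by -6.8 kcal/mol in the median, by -8.6 kcal/mol to -5.0 kcal/mol in eight of ten; this step, one of those counted, lies inside that span. Given a further step of the class, the class's rule gives that step's reaction energy at B3LYP-D3(BJ)/def2-SVP as the one at B3LYP/def2-SVP less 6.8 kcal/mol, usually to within 1.8 kcal/mol, that span's farthest reach from its median; it is the shift's spread that the margin measures: how near either level comes to the true value is another matter. Applied to this step, the rule turns -44.3 kcal/mol into -51.1 kcal/mol (less 6.8 kcal/mol); at B3LYP-D3(BJ)/def2-SVP the calculation gives -50.9 kcal/mol; the difference, 0.2 kcal/mol, is inside the margin; if the 6.8 kcal/mol is left out, the gap comes to 6.6 kcal/mol.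

How often such an estimate holds was counted on some computed cases of the class; for further cases it may hold less often.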